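`C[C:4](=[S:3])[O:2][c:8]1ccccc1-c1ccc(Br)cc1`

On the left of the step stands a carbon, C4, that bears a methyl group, a double bond to S3 and a single bond to O2. O2 links on to C8, a ring carbon of a benzene ring. The ring carbon next to C8 carries a second benzene ring, with a bromine at its para position. The step as drawn is `C[C:4](=[S:3])[O:2][c:8]1ccccc1-c1ccc(Br)cc1>>C[C:4]([S:3][c:8]1ccccc1-c1ccc(Br)cc1)=[O:2]`.

The step drawn here, read from left to right, is a 1,3 shift of an aryl group from oxygen to sulfur in O-aryl thiono compounds.

Comparing the two sides settles which bonds are involved. C8-S3 forms and C8-O2 breaks. C4 stays bonded to both heteroatoms and to its methyl group, while O2-C4 rises to a double bond and C4-S3 drops to a single bond.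

How long are the two bonds to C8 at the saddle point? The scale comes from C8-O2 at 1.39 Å at the reactant end of the path and C8-S3 at 1.79 Å at the product end of the path. The saddle point shows lengths of 2.30 Å for C8-S3 and 1.88 Å for C8-O2 at the transition state.

For the next question, by bond order is meant the Wiberg bond order in the IAO basis, by charge the IAO charge, at B3LYP-D3(BJ)/def2-SVP. How far has each of these two bonds come in that structure? C8-S3 has made 53% of its change in bond order at the transition state, and C8-O2 has made 56% of its change in bond order. C8-O2 and C8-S3 are about equally far along at the transition state, with a synchronicity of 0.97 at the transition state. The saddle point is central, and along the path the bonds change in one stage.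

And the two bonds around C4, which stay in place on both sides of the drawing? The saddle point has O2-C4 with a bond order of 1.47 at the transition state and C4-S3 with a bond order of 1.39.

Charge on the two heteroatoms comes next: which of them gives up electrons on the way to the saddle point? The starting values are O2 with a charge of -0.28 e at the reactant end of the path and S3 with a charge of -0.14 e. Against these stand O2 with a charge of -0.36 e at the transition state and S3 with a charge of -0.03 e.

What does this step cost, and where does it end? What follows is electronic energy at ωB97M-V/def2-TZVP on geometries from B3LYP-D3(BJ)/def2-SVP in the gas phase, with each barrier counted from the reactant at its lowest located minimum, wherever nothing else is named. The climb to the saddle point comes out as a 44.3 kcal/mol barrier at ωB97M-V/def2-TZVP//B3LYP-D3(BJ)/def2-SVP in the gas phase, in electronic energy, above the reactant at its lowest located minimum. The step closes with a reaction energy of -11.1 kcal/mol at ωB97M-V/def2-TZVP//B3LYP-D3(BJ)/def2-SVP in the gas phase, in electronic energy, between the reactant and the product, each at its lowest located minimum.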